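What does this ring lose and gain in this step, atom by atom?

Look at the groups on and beside the reacting atoms in the reaction as drawn: `CC(C)C[C:6]1=[CH:8][CH2:4][N:9]=[N:5][C@H:1]1C>>CC(C)C/[C:6]([CH:8]=[CH2:4])=[CH:1]\C.[N:9]#[N:5]`.

The step drawn here, read from left to right, is a retro-Diels-Alder loss of dinitrogen from a 3,6-dihydropyridazine to a diene.

The left side holds one molecule, a six-membered ring of C1, N5, N9, C4, C8 and C6. C1 carries a methyl group and one hydrogen, is the stereocentre of the ring, and is bonded to N5 and C6. C4 is a methylene carbon between N9 and C8. C6 carries an isobutyl group, and C8 carries one hydrogen. Double bonds join N5 to N9 and C6 to C8.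

The right side holds two molecules: dinitrogen, made of N5 and N9, and an open-chain diene with the carbon chain C4, C8, C6, C1. The C4-N9 and C1-N5 bonds break, and N5-N9 rises to a triple bond. C4-C8 rises to a double bond, which gives the diene a methylene end at C4. C6-C1 also rises to a double bond, and C8-C6 drops to a single bond between the two double bonds. C1 is no longer a stereocentre: its methyl group is drawn on the same side of the C6-C1 double bond as the isobutyl group.

Only the level of the energy changes: the geometries are those of B3LYP-D3(BJ)/def2-SVP; the energies are electronic, in the gas phase; reaction energies are differences between the separate, relaxed molecules of the two sides.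

For this step the calculation gives a reaction energy of -37.3 kcal/mol at M06-2X/def2-TZVP and of -35.9 kcal/mol at ωB97M-V/def2-TZVP: the reaction energy shifts by +1.4 kcal/mol.

Over 345 counted steps of this class, shifts run from +0.6 kcal/mol to +1.8 kcal/mol in eight cases of ten, with a median of +1.1 kcal/mol; this step, one of those counted, lies inside that span.

On a further step of the class, the reaction energy at ωB97M-V/def2-TZVP is estimated as the one at M06-2X/def2-TZVP plus 1.1 kcal/mol, usually to within 0.7 kcal/mol, that span's farthest reach from its median; that margin is on the change of level alone.

For this step the rule yields -37.3 kcal/mol plus 1.1 kcal/mol, that is -36.2 kcal/mol, against -35.9 kcal/mol at ωB97M-V/def2-TZVP, a gap of 0.3 kcal/mol, inside the margin.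

How often such an estimate holds was counted on some computed cases of the class; for further cases it may hold less often.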